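`Brc1ccc([CH2:5][C:4][Cl:2])cc1`

The bond to be made is H5-C4 and the bond to be broken is H5-C5, in the reaction drawn as `Brc1ccc([CH2:5][C:4][Cl:2])cc1>>Brc1ccc(/[CH:5]=[CH:4]\[Cl:2])cc1`. The step drawn here, read from left to right, is a 1,2-shift of hydrogen in a singlet carbene. The reactant, `[Cl:2][C:4][CH2:5]c1ccc(Br)cc1`, is a two-carbon chain attached to a benzene ring. The six-membered ring carries a bromine atom at the position para to the chain, and neither the ring atoms nor the bromine belong to the labelled reacting set. C4, the outer carbon of the chain, is the carbene carbon. As drawn, it has two bonds, one to Cl2 and one to C5, and it bears no hydrogen. C5, the inner carbon, is a methylene carbon. It bears H5, a second hydrogen and the aryl ring, and its fourth bond goes to C4. The carbene centre therefore has a chlorine atom as its one substituent beyond the chain, and the neighbouring carbon supplies the hydrogen. Of the two hydrogens on C5, H5 is the one that shifts, and the other one stays on C5. The carbon skeleton stays intact across the step, with the aryl ring on C5 and Cl2 on C4. Reactant and product are neutral isomers, made up of the same atoms. The product, `[Cl:2]/[CH:4]=[CH:5]\c1ccc(Br)cc1`, is an alkene. New in it are the H5-C4 bond and the double bond between the two chain carbons, as C5-C4 rises to a double bond. C4 now bears Cl2 and the former H5, while C5 bears one hydrogen and the aryl ring. As drawn, the chlorine atom and the aryl ring stand cis across the new double bond. Both barriers count from the reactant at its lowest located minimum, at B3LYP-D3(BJ)/def2-SVP, with geometries and harmonic frequencies of that level, as an ideal gas at 298.15 K and 1 atm; in this class one molecule passes through the saddle point. A Gibbs free energy of activation adds to the electronic barrier the changes in zero-point energy, thermal enthalpy and, times minus the temperature, entropy. 9.6 kcal/mol in electronic energy, 8.7 kcal/mol in free energy: a correction of -0.9 kcal/mol. In the 117 reactions counted for this class the median correction is -1.6 kcal/mol, four in five from -2.6 kcal/mol to -0.8 kcal/mol; here it lies inside that range. What to try on a further reaction of the class: take off 1.6 kcal/mol, allow a margin of 1.0 kcal/mol; at least four cases in five stayed inside that. What the median correction gives here, 8.0 kcal/mol, misses the computed 8.7 kcal/mol by 0.7 kcal/mol: inside the margin.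

How often such an estimate holds was counted on some computed cases of the class; for further cases it may hold less often.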